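Look at what sits on the reacting atoms in `COC[N:3]=[N+:6]=[N-:9].C1COC([C:7]#[CH:1])O1>>COC[n:3]1[n:6][n:9][c:7](C2OCCO2)[cH:1]1`. N3 carries a methoxymethyl group, a methylene joined to a methoxy oxygen. N6 stands in the middle of the chain, and N9 sits at its free end, bearing nothing. On the other partner, C7 carries the acetal carbon of a dioxolane ring, and that carbon has two oxygens on it. C1 is the terminal carbon and carries a hydrogen. The step drawn here, read from left to right, is a 1,3-dipolar cycloaddition of an azide to an alkyne. Which bonds must form? N3-C1 forms and N9-C7 forms, and at the transition state the reacting atoms make a ring of five atoms.

What height of barrier would you expect from the structures alone? The forecaster reasoned that the methoxymethyl group would neither donate strongly nor withdraw strongly, so the azide should behave as an ordinary alkyl azide. It reasoned that the acetal oxygens might polarize the alkyne slightly, and that no conjugation would be available. The forecaster expected a barrier typical of thermal additions of alkyl azides to unactivated alkynes.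

And the energy at the end of the path? The forecaster reasoned that an alkyne pi bond and the cumulated pi system of the azide would give way to two new sigma bonds and an aromatic ring. It expected a strongly exothermic step.

Turn now to the calculation. Energies are given in electronic energy at ωB97M-V/def2-TZVP//B3LYP-D3(BJ)/def2-SVP in the gas phase and a barrier is counted from the complex of the two partners, unless something else is named. How high is the barrier, then? The calculation arrives at a barrier that comes to 22.1 kcal/mol in electronic energy above the complex of the two partners at ωB97M-V/def2-TZVP//B3LYP-D3(BJ)/def2-SVP in the gas phase. The blind forecast of 24.5 kcal/mol for the barrier in electronic energy above the complex of the two partners at ωB97M-V/def2-TZVP//B3LYP-D3(BJ)/def2-SVP in the gas phase was 2.4 kcal/mol too high.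

What happens when you hold the structures and change the method? Level after level on the same structures (the saddle point and the minima on both sides, from B3LYP-D3(BJ)/def2-SVP), the barrier in electronic energy above the complex of the two partners in the gas phase reads 18.6 kcal/mol at B3LYP-D3(BJ)/def2-SVP, 22.3 kcal/mol at M06-2X/6-311+G(d,p), 19.2 kcal/mol at PBE0-D3(BJ)/def2-TZVP, 21.5 kcal/mol at ωB97X-D/def2-SVP and 22.1 kcal/mol at ωB97M-V/def2-TZVP. Now compare each with the level that made the geometries. Set against B3LYP-D3(BJ)/def2-SVP, M06-2X/6-311+G(d,p)//B3LYP-D3(BJ)/def2-SVP raises the barrier, counted from the complex of the two partners, by 3.7 kcal/mol; both barriers are in electronic energy in the gas phase. Next in the row, set against B3LYP-D3(BJ)/def2-SVP, ωB97X-D/def2-SVP//B3LYP-D3(BJ)/def2-SVP raises the barrier, counted from the complex of the two partners, by 2.9 kcal/mol; both barriers are in electronic energy in the gas phase. Then, set against B3LYP-D3(BJ)/def2-SVP, PBE0-D3(BJ)/def2-TZVP//B3LYP-D3(BJ)/def2-SVP moves the barrier, counted from the complex of the two partners, by 0.6 kcal/mol: the two values count as about the same; both barriers are in electronic energy in the gas phase.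

What does a solvent model do on top of that? Going from the gas phase to a conductor-like polarizable continuum model of acetonitrile at B3LYP-D3(BJ)/def2-SVP, in electronic energy, moves the barrier, counted from the complex of the two partners, by 0.0 kcal/mol: the two values count as about the same. A second model of that solvent comes next: going from the gas phase to the SMD (solvation model based on density) continuum model of acetonitrile at B3LYP-D3(BJ)/def2-SVP, in electronic energy, moves the barrier, counted from the complex of the two partners, by 0.4 kcal/mol: the two values count as about the same. Now the other solvent. Going from the gas phase to a conductor-like polarizable continuum model of toluene at B3LYP-D3(BJ)/def2-SVP, in electronic energy, moves the barrier, counted from the complex of the two partners, by 0.1 kcal/mol: the two values count as about the same. Last, going from the gas phase to the SMD (solvation model based on density) continuum model of toluene at B3LYP-D3(BJ)/def2-SVP, in electronic energy, moves the barrier, counted from the complex of the two partners, by 0.5 kcal/mol: the two values count as about the same.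

Where does the step lead? The path shows a reaction energy that comes to -69.5 kcal/mol in electronic energy between the minima at the two ends of the path at B3LYP-D3(BJ)/def2-SVP in the gas phase. It also shows a reaction energy that comes to -71.2 kcal/mol in electronic energy between the minima at the two ends of the path at ωB97M-V/def2-TZVP//B3LYP-D3(BJ)/def2-SVP in the gas phase. The blind forecast of -60.0 kcal/mol for the reaction energy in electronic energy between the minima at the two ends of the path at ωB97M-V/def2-TZVP//B3LYP-D3(BJ)/def2-SVP in the gas phase was 11.2 kcal/mol too high.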